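Start with what hangs on the reacting atoms in the drawn reaction, `Fc1ccccc1[C@H:9]([CH:3]=[CH2:2])[O:5][C:1](C(Cl)(Cl)Cl)=[NH:7]>>Fc1ccccc1/[CH:9]=[CH:3]/[CH2:2][NH:7][C:1](C(Cl)(Cl)Cl)=[O:5]`. C9 carries one hydrogen, the oxygen O5, a benzene ring with a fluorine on the ring carbon next to the point of attachment, and the vinyl group made up of C3 and C2. C3 carries one hydrogen, and C2 is the plain methylene end of that vinyl group, with two hydrogens. C1 sits between O5 and N7 and carries a trichloromethyl group. N7 carries one hydrogen. As drawn, from left to right, this step is a [3,3]-sigmatropic rearrangement of an allylic imidate to an amide (the Overman type).

The starting material, `[CH2:2]=[CH:3][C@H:9]([O:5][C:1](=[NH:7])C(Cl)(Cl)Cl)c1ccccc1F`, is the imidate: O5 is single-bonded to C1 and to C9, and N7 is double-bonded to C1. The product, `[O:5]=[C:1]([NH:7][CH2:2]/[CH:3]=[CH:9]/c1ccccc1F)C(Cl)(Cl)Cl`, is the amide: O5 is now the carbonyl oxygen on C1, and N7 is single-bonded to C1 and to C2. Reading across the arrow, one new bond appears: N7-C2 forms, joining the nitrogen to the methylene end of the vinyl group. One bond goes: O5-C9 breaks, parting the oxygen from the carbon that bears the fluorinated ring. The double bonds change places as well. On the oxygen and nitrogen side, C1-O5 rises to a double bond and N7-C1 drops to a single bond. On the carbon side, C9-C3 rises to a double bond and C3-C2 drops to a single bond.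

The groups stay where they were. The trichloromethyl group remains on C1, now the carbonyl carbon of the amide, and N7 keeps its hydrogen. C2 keeps its two hydrogens and now sits between N7 and C3. C9 keeps its hydrogen and its fluorinated ring. C9 is a stereocentre in the starting material, and in the product it is an alkene carbon, with the alkene drawn trans. At the saddle point the reacting atoms C1, O5, C9, C3, C2 and N7 make up a ring of six atoms, lying roughly as in the chair form of cyclohexane.

A bond's progress is the share made of its change in Wiberg bond order from end to end of the path; the energies, electronic, in the gas phase, at B3LYP-D3(BJ)/def2-SVP, count from the minimum at the reactant end of the path. 24.2 kcal/mol up to the saddle point, -25.6 kcal/mol from end to end of the path. The saddle point has N7-C2 at 2.39 Å (bond order 0.20) and O5-C9 at 2.01 Å (bond order 0.34). On the mean the two forming and breaking bonds have come 41% of their way at the saddle point; the 221 steps of its class computed alike show a median of 44%, eight of ten between 41% and 47%: this step lies at the lower edge of that span, within a point of its end. Up to a reaction energy of -20.4 kcal/mol, their median, these steps make up the more downhill half, with saddle points at a median of 43%; the other half at 46%: 3 points apart, the more downhill half the less far along, but step by step the tie is weak (a correlation of +0.46 between reaction energy and progress; under +0.50): in this class the two halves do not part clearly; this step is of the more downhill half. Three classes, computed alike and ordered by their median reaction energies, each with that median and, behind it, the median of how far the bonds have come at its saddle points: 76 steps of the kind a diimide reduction of an alkyne: -89.2 kcal/mol, 16%; this step's own class, 221 steps: -20.4 kcal/mol, 44%; 227 steps of the kind a loss of carbon monoxide from a pyrrole-2,3-dione to an imidoylketene: +38.0 kcal/mol, 74%. Over the steps of this step's class the bond in N7-C2's place is the further along at the saddle point in 0 of every 100, the one in O5-C9's place in 94; in 6 the two are level or no call can be made; in this step O5-C9 is the further along. Within 3 points of the median of this step's class: there lie eight of ten or more of its steps, and so much a next step of the class has to allow for. With the geometries unchanged, a better level, ωB97M-V/def2-TZVP, gives this step a barrier of 31.5 kcal/mol and a reaction energy of -20.4 kcal/mol. At ωB97M-V/def2-TZVP the median reaction energy for this step's class would be about -17 kcal/mol in place of -20.4 kcal/mol. At ωB97M-V/def2-TZVP the median reaction energy for the loss of carbon monoxide from a pyrrole-2,3-dione to an imidoylketene would be about +29 kcal/mol in place of +38.0 kcal/mol.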